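Notes to self on the loss of dihydrogen from the cyclic urea `O=C1NCCN1`, with labels `O=[C:4]1[NH:3]C[CH2:7][NH:2]1`.

Start with what is drawn. The reactant is a five-membered ring. C4 is the carbonyl carbon and sits between the two ring nitrogens, N3 and N2. Each nitrogen carries one hydrogen; the one on N3 is H3. The other two ring members are methylene carbons. C7 is the one bonded to N2, and H7 is one of its hydrogens. The unlabelled methylene carbon links C7 to N3.

The products are `[H][H]` and the open chain `[H]/[N:2]=[CH:7]/C[N:3]=[C:4]=O`. Going through the bonds: H3-H7 forms. C7-H7 breaks. N3-H3 breaks. C4-N2 breaks, and that opens the ring. C7-N2 rises to a double bond, which gives the imine end. C4-N3 rises to a double bond, which gives the isocyanate end. The reacting atoms form a ring of six atoms at the transition state.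

Open questions. Do the two hydrogens leave in the same motion in which the ring opens, or are these separate events? Where on the path does the transition state lie? How high is the barrier?

Conventions, said once: bond orders are Wiberg bond orders in the IAO basis and charges are IAO charges. Also, the level is B3LYP-D3(BJ)/def2-SVP in the gas phase and the energies are given in electronic energy, unless something else is named; a barrier is counted from the minimum at the reactant end of the path.

Now along the path, from the reactant end. The things to look at are the distance between the two hydrogens and the bonds that hold them to C7 and N3: at 3% of the stretch of the path in which the bonds change the electronic energy at B3LYP-D3(BJ)/def2-SVP in the gas phase is 54.0 kcal/mol above the minimum at the reactant end of the path, with H3-H7 at 1.46 Å (bond order 0.07), C7-H7 at 1.36 Å (0.82), C4-N2 at 1.44 Å (1.06), N3-H3 at 1.13 Å (0.80).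

What about the order of the three bonds that involve hydrogen? In the calculation along the path C7-H7 and H3-H7 change together, and along the path C7-H7 and N3-H3 change together. For where each of these changes falls, C7-H7 is half changed at 15% of the stretch of the path in which the bonds change, N3-H3 is half changed at 16% of that stretch and H3-H7 is half changed at 18% of that stretch.

And the ring bond, relative to these? Along the path C7-H7 changes before C4-N2. By the computed bond orders C4-N2 is half changed at 68% of the stretch of the path in which the bonds change.

Where is the top? On the computed path the transition state comes at 20% of that stretch. At that geometry at the transition state, C4-N2 is less advanced than C7-H7. As for the overall form, the path runs in one stage.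

The height of the top is a barrier in electronic energy above the minimum at the reactant end of the path at B3LYP-D3(BJ)/def2-SVP in the gas phase that comes to 87.3 kcal/mol. A single-point energy on the same geometries gives a barrier in electronic energy above the minimum at the reactant end of the path at ωB97M-V/def2-TZVP//B3LYP-D3(BJ)/def2-SVP in the gas phase that comes to 90.7 kcal/mol.

Next, a point toward the product end. What to check there is the state of the dihydrogen molecule and the ring bond from the carbonyl carbon: at 75% of the stretch of the path in which the bonds change the electronic energy at B3LYP-D3(BJ)/def2-SVP in the gas phase is 61.7 kcal/mol above the minimum at the reactant end of the path, with H3-H7 at 0.76 Å (bond order 0.98), C7-H7 at 2.91 Å (0.00), C4-N2 at 1.77 Å (0.49), N3-H3 at 2.50 Å (0.01).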